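How high is the barrier when this copper hydride delivers its hydrogen to a terminal alkene? The step reads as follows: `[CuH:3]<-1<-2(<-[CH:4](Cn3/c(=N/N=C/c4cscc4)scc3-c3ccc(cc3)Cl)=[CH2:1]2)<-[P](C)(C)CC[P]1(C)C>>[Cu:3]<-1(<-[P](C)(C)CC[P]1(C)C)[CH2:1][CH2:4]Cn1c(cs/c1=N\N=C\c1cscc1)-c1ccc(cc1)Cl`. In the starting complex Cu3 carries the hydrogen H3 and holds the alkene C4-C1 side-on. C4 bears a methylene linked to the ring nitrogen of a thiazoline, and that ring also carries a chlorophenyl group and a hydrazone ending in a thienyl group. The ligands of Cu3 at the start include bis(dimethylphosphino)ethane. Both phosphorus atoms of this chelate sit on Cu3 and close a ring with the metal. What happens here is an insertion of an alkene into a copper-hydrogen bond that leaves copper on the end carbon. As the drawing has it, C4-H3 forms, and Cu3-H3 and Cu3-C4 break. C1 stays on Cu3 across the drawing, and the chelate, thiazoline, hydrazone, thienyl and chlorophenyl parts appear in both forms. The origin of energies and structures is a neural network potential, OrbMol v2; the potential was trained to reproduce ωB97M-V/def2-TZVPD, and a small network, taught at that level on copper hydride insertions that leave copper on the inner carbon and on like steps at other metals, but on none that leave copper on the end carbon, corrected both geometries and energies.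

The drawing leaves several questions open. Does the alkene also add the other way round? The direction of addition was set by the drawing and not found by the calculation, and the direction with Cu3 on C4 is not told here. Does the hydride go to another site of the molecule before it reaches the alkene? Whether the hydride would take another group of the molecule first was not examined. Which spin state applies? The complex was taken as a singlet throughout.

How far has H3 left copper at the top of the path? At the outset Cu3-H3 is 1.58 Å, at the top 1.61 Å. How far is it from its new partner? C4-H3 is 1.63 Å at the top. What happens to the hold on the alkene? Cu3-C4 is 2.13 Å at the outset and 2.08 Å at the top; C4-C1 is 1.37 Å at the outset and 1.43 Å at the top. What of the geometry at the finish? No bond lengths are given for the end, as too few were checked.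

How do the energies run? Gas-phase electronic energy is meant, measured from the starting form. The path from the first minimum crosses a 10.3 kcal/mol barrier. The path was traced from a single starting conformer. How far down does the finish lie? The second minimum sits 15.0 kcal/mol below the first. Is the vibrational term of the moving hydrogen counted? Zero-point energy is left out of the electronic energies, while a hydrogen moves in this step. What of the rest of the cycle? The earlier and later steps of the cycle were not calculated.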